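Notes to self on four routes from the same two molecules. Start with the drawing. The dipole is `C=C/[CH:6]=[N+:8](/C)[CH2-:3]`. C6 carries a vinyl group, C3 is a bare methylene end, and N8 between them carries a methyl group. As drawn, N8 has the plus charge, C3 has the minus charge, and a double bond joins C6 and N8. The alkene is `C/[CH:5]=[CH:4]\CO`, drawn cis. C5 carries a methyl group and C4 carries a hydroxymethyl group, and that is all that tells the two alkene carbons apart.

Two bonds form on every path, and each product has a ring of five atoms: N8, C3, C6, C4 and C5. Two questions sort the paths: which alkene carbon meets C6, and whether the transition state is endo or exo. Path 1 is endo and makes C6-C5 and C3-C4, giving `C=C[C@H:6]1[C@H:5](C)[C@H:4](CO)[CH2:3][N:8]1C`. On this path C5-C4 drops to a single bond, and so does C6-N8. Path 3 is endo too, but it makes C6-C4 and C3-C5, giving `C=C[C@@H]1[C@@H](CO)[C@@H](C)CN1C`. Path 4 makes those same two bonds and is exo, giving `C=C[C@H]1[C@@H](CO)[C@@H](C)CN1C`. Path 2 makes the bonds of path 1 and is exo, giving `C=C[C@H]1[C@@H](C)[C@@H](CO)CN1C`.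

The forecaster reasoned that contacts at the transition state would decide the sequence of barriers. It thought that the hydroxyl group would reach toward the bare terminus C3, and that this contact would work best with C4 bonding to C3. The forecaster argued that C3 would carry the larger share of negative charge and would have no vinyl group in the way. That pairing should favour paths 1 and 2 over paths 3 and 4. Within each pairing the forecaster expected that endo would lie below exo, and that the endo arrangement would bring the hydroxyl group close to the dipole. The forecaster expected that path 1 would have the lowest barrier, with path 3 next, path 2 after it and path 4 the highest.

Unless the sentence names something else, read every energy as electronic energy at ωB97M-V/def2-TZVP on geometries from B3LYP-D3(BJ)/def2-SVP in the gas phase and every barrier as measured from the separated molecules. On the sequence of barriers, the blind forecast that the barriers would rise in the order path 1, path 3, path 2 and path 4 does not hold: in rising order of the barrier in electronic energy above the separated molecules at ωB97M-V/def2-TZVP//B3LYP-D3(BJ)/def2-SVP in the gas phase: path 4, -0.5 kcal/mol; path 2, 1.2 kcal/mol, and path 1, 1.7 kcal/mol, and path 3, 2.0 kcal/mol, about the same.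

Now the transition states, one path at a time. Bond orders are Wiberg bond orders in the IAO basis, at B3LYP-D3(BJ)/def2-SVP. C6-C5 has made 26% of its change in bond order at the transition state of path 1, and C3-C4 has made 31% of its change in bond order. At the transition state of path 1, C3-C4 and C6-C5 are about equally far along. Path 3 has the other pairing of bonds: C6-C4 has made 23% of its change in bond order at the transition state of path 3, and C3-C5 has made 33% of its change in bond order. Path 4 has that pairing as well: C6-C4 has made 23% of its change in bond order at the transition state of path 4, and C3-C5 has made 33% of its change in bond order. Path 2 goes back to the pairing of path 1: C6-C5 has made 25% of its change in bond order at the transition state of path 2, and C3-C4 has made 34% of its change in bond order.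

Now the two exo paths. Path 4 is favoured over path 2, of the paths computed. For the gap between them, the barrier in electronic energy above the separated molecules at ωB97M-V/def2-TZVP//B3LYP-D3(BJ)/def2-SVP in the gas phase of path 2 lies 1.7 kcal/mol above that of path 4. The geometry calculation itself comes to a barrier of -3.1 kcal/mol in electronic energy above the separated molecules at B3LYP-D3(BJ)/def2-SVP in the gas phase on path 4. Its counterpart is a barrier of -1.0 kcal/mol in electronic energy above the separated molecules at B3LYP-D3(BJ)/def2-SVP in the gas phase on path 2.

Where on the path do the saddle points sit? The transition state is early in all four paths. And how evenly do the two new bonds grow on each path? In rising order of the synchronicity at the transition state: path 4, 0.82, and path 3, 0.84, and path 2, 0.85, about the same; path 1, 0.92.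

Last, the products. In rising order of the reaction energy in electronic energy between the separate, relaxed molecules of the two sides at ωB97M-V/def2-TZVP//B3LYP-D3(BJ)/def2-SVP in the gas phase: path 2, -73.1 kcal/mol, and path 4, -73.1 kcal/mol, about the same; path 3, -71.7 kcal/mol; path 1, -69.9 kcal/mol.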